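Which bonds change in this step, and what barrier does it carry in each of two calculations on one set of geometries? In `[H]/N=[CH:5]\[CH:7]=O.C[CH:2](C)O>>C[C:2](C)(O)[CH:7]=O.N=[CH2:5]`, C7 is an aldehyde carbon bearing oxygen and hydrogen, C5 next to it is an imine carbon bearing nitrogen and hydrogen, and C2 is an alcohol carbon bearing a hydroxyl group, two methyl groups and H2. This step is classed by the bonds that change in it: a carbon-carbon bond forms, a carbon-hydrogen bond forms, a carbon-carbon bond breaks and a carbon-hydrogen bond breaks; the other members are steps that start from two molecules, taken from a public data set and computed anew, that share this pattern. In the steps of one class the same bonds change and the same ones share an atom; the members have at most 10 non-hydrogen atoms. One reactant, `[H]/N=[CH:5]\[CH:7]=O`, is iminoacetaldehyde, with its aldehyde and imine groups joined through C7-C5. The other, `C[CH:2](C)O`, is isopropyl alcohol, and H2 is the hydrogen on its C2. C2-H2 breaks and C7-C5 breaks; H2-C5 forms and C2-C7 forms. At the saddle point C2, H2, C5 and C7 make up the ring of four reacting atoms. C2-C7 is the new bond of `C[C:2](C)(O)[CH:7]=O`, a hydroxy aldehyde in which C2 now bears the aldehyde carbon C7 in the place of H2. H2-C5 is the new bond of `[CH2:5]=N`, methanimine, in which C5 now bears the former H2 in the place of C7. On geometries from B3LYP-D3(BJ)/def2-SVP throughout: electronic energies in the gas phase, with barriers from the separated molecules. This step's barrier reads 72.6 kcal/mol at M06-2X/def2-TZVP and 74.0 kcal/mol at ωB97M-V/def2-TZVP, a move by +1.4 kcal/mol. The class's own record, 86 steps computed alike: a median move of +1.5 kcal/mol, eight of ten from +0.8 kcal/mol to +1.9 kcal/mol: this step lies inside that span. Take the barrier at M06-2X/def2-TZVP of a next step computed alike and add the median of its class; the barrier at ωB97M-V/def2-TZVP should lie within 0.7 kcal/mol of that: in the class itself that held for eight of ten or more of the steps. Left as it stands, this step's 72.6 kcal/mol at M06-2X/def2-TZVP lies 1.4 kcal/mol from its barrier at ωB97M-V/def2-TZVP; once the median is added the distance is 0.1 kcal/mol (the sum: 74.1 kcal/mol): within the allowance. This step belongs to the 86 steps counted.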